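At the reactant end of the path stand two separate molecules, and the drawing joins them by no bond: `Fc1cccc([N:5]=[N+:7]=[N-:1])c1.FC(F)C[C:9]#[CH:2]>>Fc1cccc(-[n:5]2[n:7][n:1][c:9](CC(F)F)[cH:2]2)c1`. The step drawn here, read from left to right, is a 1,3-dipolar cycloaddition of an azide to an alkyne. A careful reader takes the labels one at a time and trusts no name alone. On the left stands the azide, a chain of three nitrogens. N5 carries the benzene ring, and that ring holds a fluorine meta to N5. N7 is the middle nitrogen, with a formal positive charge. N1 is the terminal nitrogen, with a formal negative charge. Beside the azide stands the alkyne. C2 is the terminal carbon and bears a hydrogen. C9 carries a methylene group, and that methylene group is bonded to a carbon with two fluorines and a hydrogen.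

Now the right-hand side of the drawing. N5 is bonded to C2, and N1 is bonded to C9. Two bonds form, then: N5-C2 and N1-C9. The benzene ring stays on N5, and the chain on C9 stays as drawn. The drawn product holds a five-membered ring with three nitrogens in a row and two carbons. C2-C9 is drawn triple on the left and stands in that ring on the right. N7-N1 stands in that ring as well. No hydrogen moves and nothing leaves: every atom of the two molecules is there in the product.

Nothing about this path can be judged until its terms are plain. The level is B3LYP-D3(BJ)/def2-SVP in the gas phase, the energies are given in electronic energy and a barrier is counted from the complex of the two partners, unless something else is named. By bond order is meant the Wiberg bond order in the IAO basis, by charge the IAO charge.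

Look at N5 and C2, and at N1 and C9. Where does the transition state lie, and how do those atoms stand there? At 31% of the stretch of the path in which the bonds change, the electronic energy at B3LYP-D3(BJ)/def2-SVP in the gas phase is 19.4 kcal/mol above the complex of the two partners, with N5-C2 at 2.19 Å (bond order 0.27), N1-C9 at 2.17 Å (0.30). How high is that climb, counted at each of the two levels? The calculation gives a barrier of 19.4 kcal/mol above the complex of the two partners, in electronic energy at B3LYP-D3(BJ)/def2-SVP in the gas phase, and right beside it a barrier of 23.7 kcal/mol above the complex of the two partners, in electronic energy at ωB97M-V/def2-TZVP//B3LYP-D3(BJ)/def2-SVP in the gas phase. How far have N5-C2 and N1-C9 moved in bond order by then? The two forming bonds have made 22% of their change in bond order at the transition state, on average: by that measure (under 40% early, over 60% late) it is early; where it lies on the way, in per cent of the stretch, is another measure. The path has a single stage.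

What do the lengths and bond orders of N5-C2 and N1-C9 say near the close of the stretch? At 98% of the stretch of the path in which the bonds change, the electronic energy at B3LYP-D3(BJ)/def2-SVP in the gas phase is 47.8 kcal/mol below the complex of the two partners, with N5-C2 at 1.48 Å (bond order 1.15), N1-C9 at 1.40 Å (1.25). The path goes on beyond the point at 98% of that stretch: the energy there is still 19.6 kcal/mol above the minimum at the product end of the path. The step has a reaction energy that comes to -67.4 kcal/mol between the minima at the two ends of the path, in electronic energy at B3LYP-D3(BJ)/def2-SVP in the gas phase.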